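`C[CH2:5]C.C[C:6](C)(C)[CH:9]=O`

Study notes, four-center exchange between propane and an aldehyde. C5 is the middle carbon of propane: it carries two methyl groups, one spectator hydrogen and the hydrogen H5. C6 is the quaternary carbon of the other partner: three methyl groups and the formyl carbon C9 sit on it. C9 carries the carbonyl oxygen and one hydrogen, so the oxygen stands next to C6 and is not bonded to it. As drawn, the reaction is `C[CH2:5]C.C[C:6](C)(C)[CH:9]=O>>C[CH:6](C)C.C[CH:5](C)[CH:9]=O`. Reading across the arrow, C6 ends up with the former H5 in place of the formyl group, and C5 ends up with the formyl group in place of H5. So H5 and the formyl group swap places between C5 and C6. C6-H5 forms and C9-C5 forms, while C5-H5 breaks and C6-C9 breaks: two bonds form and two break. At the transition state the reacting atoms form a ring of four atoms.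

Next, what a forecaster working from these structures alone expected. The forecaster reasoned that the four-center arrangement would force H5 and C9 into partially bonded geometries at the same time. It argued that the carbonyl could help the departing formyl fragment only modestly. The forecaster thought that the three methyl groups on C6 would make C6-C9 the weakest of the four bonds. It reasoned that this bond would stretch first and that C5 would hold on to H5 for longer. H5 should then slide across to C6 while C9 was still on its way to C5. The forecaster concluded that C6-H5 would change before C9-C5. The forecaster judged the exchange to be close to thermoneutral, so the transition state should sit near the middle of the path. The unequal timing of the two transfers should split the path into two recognizable stages.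

Now along the path, from the reactant end to the product end. Energies are given in electronic energy at B3LYP-D3(BJ)/def2-SVP in the gas phase, unless something else is named, and a barrier is counted from the complex of the two partners. For the changing bonds, by bond order is meant the Wiberg bond order in the IAO basis, by charge the IAO charge. The place to start is the four distances: C5-H5 and C6-C9, the two bonds that break, and C6-H5 and C9-C5, the two that form. Two of these run to H5 and two run to C9. 2% into the stretch of the path in which the bonds change, the electronic energy at B3LYP-D3(BJ)/def2-SVP in the gas phase stands at 24.3 kcal/mol above the complex of the two partners; C6-H5 is 2.09 Å long (bond order 0.00), C9-C5 is 2.49 Å long (0.05), C5-H5 is 1.09 Å long (0.85), C6-C9 is 1.62 Å long (0.89).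

Where on this stretch does the transition state lie? The transition state comes at 44% of the stretch of the path in which the bonds change. The blind forecast that the transition state would be central holds: judged by how far the bond changes have come, the transition state is central.

Now the same four distances at the saddle point, the pair around H5 and the pair around C9. 44% into the stretch of the path in which the bonds change, the electronic energy at B3LYP-D3(BJ)/def2-SVP in the gas phase stands at 82.0 kcal/mol above the complex of the two partners; C6-H5 is 1.55 Å long (bond order 0.19), C9-C5 is 1.99 Å long (0.43), C5-H5 is 1.53 Å long (0.21), C6-C9 is 2.00 Å long (0.41). The point at 44% of that stretch is not the path's end: its energy stands 82.0 kcal/mol above the minimum at the product end of the path. The step has a 0.0 kcal/mol reaction energy in electronic energy between the minima at the two ends of the path at B3LYP-D3(BJ)/def2-SVP in the gas phase.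

How high is the saddle point? The climb to it comes out as an 82.0 kcal/mol barrier in electronic energy above the complex of the two partners at B3LYP-D3(BJ)/def2-SVP in the gas phase. Beside it stands an 86.5 kcal/mol barrier in electronic energy above the complex of the two partners at ωB97M-V/def2-TZVP//B3LYP-D3(BJ)/def2-SVP in the gas phase. The blind forecast of 75.0 kcal/mol for the barrier in electronic energy above the complex of the two partners at B3LYP-D3(BJ)/def2-SVP in the gas phase came out 7.0 kcal/mol too low.

Back to the four bonds at the saddle point: how do they compare? At the transition state, C5-H5 is further along than C6-H5, and at the transition state, C6-C9 is further along than C6-H5. At the transition state, C9-C5 is less advanced than C5-H5. Then each bond's own midpoint on the stretch, starting with the pair that break. C5-H5 is half changed at 37% of the stretch of the path in which the bonds change, and C6-C9 is half changed at 41% of that stretch. For the pair that form, C9-C5 is half changed at 46% of that stretch, and C6-H5 is half changed at 51% of that stretch. On the sequence, the blind forecast that C6-H5 would change before C9-C5 along the path stays open: the calculation does not settle it. Then the shape of the path as a whole. The forecast that the path would run in two stages does not hold: the path has a single stage.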